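The reactant `O=[N:4][NH:9][CH2:2][NH2:7]` is a short chain. The methylene carbon C2 carries two nitrogens: the amino nitrogen N7 at the chain's terminus, and N9, which bears one hydrogen and is bonded in turn to the nitroso nitrogen N4. N4 is doubly bonded to oxygen. The products are `[NH:9]=[CH2:2]` and `O=[N:4][NH2:7]`. Setting the drawings side by side gives the list of changes. N7-N4 forms. C2-N7 breaks. N9-N4 breaks. C2-N9 rises to a double bond. The four reacting atoms, N7, C2, N9 and N4, make up a four-membered ring at the transition state, and the nitroso group is exchanged between the two nitrogens that sit on C2.

What would one expect from the drawings alone? The forecaster reasoned that the lone pair on N7 would attack N4, which it thought to be made electrophilic by the neighbouring oxygen. It expected a four-centre shift to be costly on account of poor orbital overlap. The forecaster argued that the pairing of a good nucleophile with a good acceptor should offset part of the cost of stretching the old bonds. It also held that the delocalisation given up in cleaving N9-N4 would be recovered in the developing imine double bond, so that the barrier should be softened. For the geometry, the forecaster pictured a transition state driven by the attack of N7, so C2-N7 should be well extended. It mistook N9-N4, with its partial double character, for the stronger bond, which by dissociation energy is in fact C2-N7, and so expected N9-N4 to be stretched less and to have given up a smaller share of its bond order. The carbon-nitrogen cleavage was therefore expected to be the bond further along.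

The geometry of the saddle point comes next. The calculation gives 1.92 Å for N7-N4 and 1.94 Å for C2-N7 and 2.12 Å for N9-N4 at the transition state. On the carbon-nitrogen distance, the forecast of 2.05 Å for C2-N7 came out 0.11 Å too long, which counts as a hit. On the nitrogen-nitrogen bond that breaks, the forecast of 1.80 Å for N9-N4 came out 0.32 Å too short.

Distances alone do not say how far a bond has changed, and for that a convention is needed: bond orders are Wiberg bond orders in the IAO basis and charges are IAO charges, at B3LYP-D3(BJ)/def2-SVP on the data set's geometries. By this count the calculation finds that N7-N4 stands at 46% of its change in bond order at the transition state, that C2-N7 stands at 57% of its change in bond order, and that N9-N4 stands at 75% of its change in bond order. For the two nitrogen-nitrogen bonds, the calculation finds that N9-N4 is further along than N7-N4 at the transition state. For the two breaking bonds, the bond order of C2-N7 at the transition state, 0.44, is larger than that of N9-N4, 0.33. On the same two bonds, the blind forecast that C2-N7 would be further along than N9-N4 at the transition state has the numbers leaning against it: they put N9-N4 ahead, though not by enough on every measure for a firm call. The bond that is kept also shows a change, since the calculation gives a C2-N9 bond order of 1.50 at the transition state. As to where the saddle point stands between the two sides, the calculation finds that the saddle point is central.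

Where does the charge sit in the four-membered ring? The calculation puts -0.53 e on N7 at the transition state and 0.21 e on N4, the two atoms of the new bond.

The energies need their convention stated once: barriers are counted from the reactant as the data set optimised it on its own; unless something else is named they are given in electronic energy, in the gas phase, at B3LYP-D3/TZVP. The energies are the RGD1 data set's own, at B3LYP-D3/TZVP; the set assigned the saddle point to this reaction with a trained classifier and reports no path followed from it at a DFT level; bond orders and charges are ours, at B3LYP-D3(BJ)/def2-SVP on the data set's geometries. For the forward step the calculation gives a 63.8 kcal/mol barrier in electronic energy at B3LYP-D3/TZVP in the gas phase (above the reactant as the data set optimised it on its own). On the height of the barrier, the blind forecast of 38.0 kcal/mol for the barrier in electronic energy at B3LYP-D3/TZVP in the gas phase (above the reactant as the data set optimised it on its own) came out 25.8 kcal/mol too low. The comparison of the two sides comes out as a reaction energy of 21.4 kcal/mol in electronic energy at B3LYP-D3/TZVP in the gas phase (between the molecules of the two sides, each as the data set optimised it on its own). For the back reaction of the two products the calculation gives a 42.4 kcal/mol reverse barrier in electronic energy at B3LYP-D3/TZVP in the gas phase (above the separate products, each as the data set optimised it on its own).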